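Starting from the drawings. The chloro member is `Cl[C:3]1=[CH:9][CH:8]=[CH:5]C1.N#C[CH:6]=[CH2:7]>>N#C[C@@H:6]1[C@@:3]2(Cl)C[C@H:5]([CH:8]=[CH:9]2)[CH2:7]1`, and the methyl member is `C[C:3]1=[CH:9][CH:8]=[CH:5]C1.N#C[CH:6]=[CH2:7]>>C[C@:3]12C[C@H:5]([CH:8]=[CH:9]1)[CH2:7][C@@H:6]2C#N`. In both, a five-membered ring diene meets an alkene that carries a cyano group. The varied group sits directly on C3, an atom that gets a new bond. C6, the carbon that bonds to C3, bears the cyano group. C5 and C7 carry only hydrogens besides their ring or chain neighbours. Two bonds form: C3-C6 forms and C5-C7 forms. C3-C9, C8-C5 and C6-C7 each drop to a single bond, and C9-C8 rises to a double bond. In the product C3 has four non-hydrogen neighbours. The reacting atoms make a ring of six at the transition state, endo in both members.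

What would one expect from the structures alone? The forecaster reasoned that the group on C3 acts mostly through its electronic effect. The forecaster thought that a methyl group would push electron density into the diene and would help C3 tolerate positive charge as the alkene draws density away. Chlorine was expected to pull density away inductively, and its lone-pair donation was expected to fall short of making up for that. The forecaster assumed that the chloro diene would be the weaker nucleophile of the two. It also reasoned that the chlorine lone pairs could add some repulsion toward the cyano group. The forecaster expected the methyl member to have the lower barrier, with a clear gap between the two.

Convention for my own later reading: what follows is electronic energy at ωB97M-V/def2-TZVP on geometries from B3LYP-D3(BJ)/def2-SVP in the gas phase wherever nothing else is named, with each barrier counted from the separated molecules. Direction of the effect: the blind forecast that the methyl member would have the lower barrier holds: the barrier in electronic energy above the separated molecules at ωB97M-V/def2-TZVP//B3LYP-D3(BJ)/def2-SVP in the gas phase for the chloro member, 14.2 kcal/mol, is higher than that for the methyl member, 12.8 kcal/mol. As a plain difference, the barrier in electronic energy above the separated molecules at ωB97M-V/def2-TZVP//B3LYP-D3(BJ)/def2-SVP in the gas phase of the methyl member lies 1.4 kcal/mol below that of the chloro member. The blind forecast of 2.0 kcal/mol for the gap by which the methyl member would lie below the other, both barriers taken in electronic energy above the separated molecules at ωB97M-V/def2-TZVP//B3LYP-D3(BJ)/def2-SVP in the gas phase, came out 0.6 kcal/mol too large, which counts as a hit.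

Now the transition states, taking the bond at the substituted carbon and its partner bond. In the optimised structure, C5-C7 at the transition state of the chloro member, 2.09 Å, is shorter than C3-C6, 2.39 Å. Next to it, C5-C7 at the transition state of the methyl member, 2.09 Å, is shorter than C3-C6, 2.41 Å. Before any word on bond progress, note that by bond order is meant the Wiberg bond order in the IAO basis, at B3LYP-D3(BJ)/def2-SVP. On that measure, C5-C7 is further along than C3-C6 at the transition state of the methyl member. Along the path, the transition state is early in both members. Side by side, the two members are about the same in the C3-C6 distance, the C5-C7 distance, the mean share of their change in bond order that the two forming bonds have made and the synchronicity, all at the transition state.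

Where the step ends: the reaction energy in electronic energy between the separate, relaxed molecules of the two sides at ωB97M-V/def2-TZVP//B3LYP-D3(BJ)/def2-SVP in the gas phase for the chloro member, -32.1 kcal/mol, and that for the methyl member, -32.2 kcal/mol, are about the same.

Check at the geometry's own level: the barrier in electronic energy above the separated molecules at B3LYP-D3(BJ)/def2-SVP in the gas phase for the chloro member, 8.7 kcal/mol, is higher than that for the methyl member, 7.5 kcal/mol.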